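Let us start with what the drawing gives us. The diene `C=C/C=C/F`, with labels `F/[CH:9]=[CH:3]/[CH:2]=[CH2:4]`, carries a fluorine on C9, while the other end, C4, is a plain methylene carbon. Its partner `C=C(Br)C=O`, with labels `O=C[C:5](Br)=[CH2:7]`, has both a bromine and the aldehyde group on C5, and C7 is again an unsubstituted methylene end. The product `O=C[C@@:5]1(Br)[C@@H:9](F)[CH:3]=[CH:2][CH2:4][CH2:7]1` tells us how the ends pair up. C4-C7 forms between the two methylene carbons, and C9-C5 forms between the two substituted carbons, so fluorine, bromine and the aldehyde group end up on neighbouring ring atoms. Inside the diene, C4-C2 drops to a single bond, C3-C9 drops to a single bond, and C2-C3 rises to a double bond. In the other molecule, C7-C5 drops to a single bond. At the saddle point the reacting atoms form a ring of six, the arrangement is endo, and the diene is s-cis.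

Now we want energies, and for that we fix a convention: energies are given in electronic energy at B3LYP-D3(BJ)/def2-SVP in the gas phase, unless something else is named, and a barrier is counted from the separated molecules. Every structure on the board was optimised there, and every other level we write down is a single point on those structures.

How high is the saddle point above the two separate molecules? The optimisation itself yields a barrier in electronic energy above the separated molecules at B3LYP-D3(BJ)/def2-SVP in the gas phase that comes to 7.1 kcal/mol. Beside it stands a reaction energy in electronic energy between the separate, relaxed molecules of the two sides at B3LYP-D3(BJ)/def2-SVP in the gas phase that comes to -47.1 kcal/mol.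

What do the other levels say of this same step? We take the one nearest in name, and there we find a barrier in electronic energy above the separated molecules at B3LYP/6-31G(d)//B3LYP-D3(BJ)/def2-SVP in the gas phase that comes to 16.1 kcal/mol. Set against the home value, in electronic energy in the gas phase, the change from B3LYP-D3(BJ)/def2-SVP to B3LYP/6-31G(d)//B3LYP-D3(BJ)/def2-SVP raises the barrier, counted from the separated molecules, by 9.0 kcal/mol.

Next we go back to the level of the optimisation and exchange its basis set alone, which leads to a barrier in electronic energy above the separated molecules at B3LYP-D3(BJ)/def2-TZVP//B3LYP-D3(BJ)/def2-SVP in the gas phase that comes to 11.4 kcal/mol. For the difference, in electronic energy in the gas phase, the change from B3LYP-D3(BJ)/def2-SVP to B3LYP-D3(BJ)/def2-TZVP//B3LYP-D3(BJ)/def2-SVP raises the barrier, counted from the separated molecules, by 4.3 kcal/mol. The reaction energy is now a reaction energy in electronic energy between the separate, relaxed molecules of the two sides at B3LYP-D3(BJ)/def2-TZVP//B3LYP-D3(BJ)/def2-SVP in the gas phase that comes to -39.1 kcal/mol.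

The next name on our board brings a barrier in electronic energy above the separated molecules at PBE0-D3(BJ)/def2-TZVP//B3LYP-D3(BJ)/def2-SVP in the gas phase that comes to 8.7 kcal/mol. Here in electronic energy in the gas phase, the change from B3LYP-D3(BJ)/def2-SVP to PBE0-D3(BJ)/def2-TZVP//B3LYP-D3(BJ)/def2-SVP raises the barrier, counted from the separated molecules, by 1.6 kcal/mol.

Two levels remain, one family with two basis sets. For one of them, in electronic energy in the gas phase, the change from B3LYP-D3(BJ)/def2-SVP to ωB97X-D/def2-SVP//B3LYP-D3(BJ)/def2-SVP raises the barrier, counted from the separated molecules, by 4.0 kcal/mol. For the other, in electronic energy in the gas phase, the change from B3LYP-D3(BJ)/def2-SVP to ωB97X-D/def2-TZVP//B3LYP-D3(BJ)/def2-SVP raises the barrier, counted from the separated molecules, by 8.0 kcal/mol. Outside that comparison, ωB97M-V/def2-TZVP, which benchmarks usually find more accurate, gives this step a barrier of 15.2 kcal/mol and a reaction energy of -48.2 kcal/mol on the same geometries.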